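How do these two molecules join, and what can be said about the barrier of this step?

Take the groups on the reacting atoms to begin with, in the reaction as drawn: `CC(=O)[N-:1][N+:7](C)=[CH2:6].N#C[CH:5]=[CH2:2]>>CC(=O)[N:1]1[N:7](C)[CH2:6][CH2:2][C@@H:5]1C#N`. The step drawn here, read from left to right, is a 1,3-dipolar cycloaddition of an azomethine imine to an alkene.

In the azomethine imine `CC(=O)[N-:1][N+:7](C)=[CH2:6]`, the atoms N1 and N7 are joined to each other. N1 carries the formal negative charge and bears an acetyl group, whose carbonyl carbon is bonded directly to it. N7 carries the formal positive charge and bears a methyl group, and it is doubly bonded to C6, a methylene end with two hydrogens. So the three-atom unit runs N1, N7, C6, with a substituent on each nitrogen and hydrogens alone on the carbon.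

In the alkene `N#C[CH:5]=[CH2:2]`, the double bond joins C2 and C5. C2 is a methylene end with two hydrogens. C5 bears one hydrogen and the cyano group.

Now pair the ends as the labels do: C6 meets C2, and N1 meets C5. The methylene end of the alkene is thus bonded to the methylene end of the azomethine imine, and the carbon with the cyano group is bonded to the nitrogen with the acetyl group. Two bonds form, C6-C2 and N1-C5. C6-N7 drops to a single bond. C2-C5 drops to a single bond as well.

What is new in `CC(=O)[N:1]1[N:7](C)[CH2:6][CH2:2][C@@H:5]1C#N` is a five-membered ring of N1, N7, C6, C2 and C5, with the formal charges gone. N1 now bears the acetyl group and two ring bonds, and C5 is a stereocentre with the cyano group and one hydrogen.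

On geometries from B3LYP-D3(BJ)/def2-SVP throughout: electronic energies in the gas phase, with barriers from the separated molecules. The transition state computed for this step is the exo one; the endo one lies lower in energy. +3.8 kcal/mol: by so much this step's barrier moves from B3LYP-D3(BJ)/def2-SVP, 2.9 kcal/mol, to B3LYP-D3(BJ)/def2-TZVP, 6.7 kcal/mol. Of its class 95 steps are computed alike: for them that move has a median of +4.2 kcal/mol, and eight of ten lie between +3.5 kcal/mol and +5.0 kcal/mol: this step lies inside that span. In eight of ten or more of these steps the class's median, added to the barrier at B3LYP-D3(BJ)/def2-SVP, gave the barrier at B3LYP-D3(BJ)/def2-TZVP to within 0.8 kcal/mol: on a next step of the class computed alike allow for that much. For this step too the sum came within the allowance: 7.1 kcal/mol, 0.4 kcal/mol from its barrier at B3LYP-D3(BJ)/def2-TZVP; with nothing added the two barriers lie 3.8 kcal/mol apart; this step is one of the 95 steps counted.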